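Start with what sits on the reacting carbons. In the enol `C=CO`, written with labels as `O[CH:8]=[CH2:7]`, C8 carries the hydroxyl group and C7 is the bare methylene end of the double bond. In the enone `C=CC(=O)CN`, labelled `C=[CH:2][C:6](=O)CN`, C6 is the carbonyl carbon, flanked on one side by the aminomethyl group and on the other by the vinyl carbon C2. The product is `C=[CH:2][CH:8](O)[CH2:7][C:6](=O)CN`. Reading the two sides against each other, C7-C6 forms, C8-C2 forms, and C6-C2 breaks, while C8-C7 drops to a single bond. The two enol carbons end up wedged between C2 and C6, and the reacting atoms C2, C6, C7 and C8 make up a ring of four atoms at the transition state.

What would one make of this from the drawings alone? The forecaster reasoned that the hydroxyl group on C8 makes C7 the nucleophilic end of the enol. It reasoned that the carbonyl oxygen makes C6 a good electrophile, so that the attack of C7 on C6 should open the sequence. The forecaster pictured the vinyl group shifting from C6 to C8 only once that contact is developed, so the path would run in two stages through its one transition state. The forecaster judged the migration to be the difficult part, so the transition state should be central. The forecaster thought that cutting a carbon-carbon single bond inside a four-membered arrangement would be costly even with this polar help, and its guessed barrier was set on that reasoning.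

Now to the calculation, with two conventions stated up front. On the energies, what follows is electronic energy at B3LYP-D3(BJ)/def2-SVP in the gas phase wherever nothing else is named, with each barrier counted from the complex of the two partners. On the bonding measures, by bond order is meant the Wiberg bond order in the IAO basis, by charge the IAO charge.

The place to look on the way across is the top of the profile, where all three contacts of the four-membered ring can be inspected at once: at 54% of the stretch of the path in which the bonds change the electronic energy at B3LYP-D3(BJ)/def2-SVP in the gas phase is 69.9 kcal/mol above the complex of the two partners, with C8-C2 at 2.12 Å (bond order 0.32), C7-C6 at 1.62 Å (0.80), C6-C2 at 1.71 Å (0.70). As to the sequence, the blind forecast that C7-C6 would change before C6-C2 along the path holds: along the path C7-C6 changes before C6-C2. Regarding where the saddle point sits, the forecast that the transition state would be central holds: judged by how far the bond changes have come, the transition state is central. The forecast that the path would run in two stages does not hold: the path has a single stage.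

Beyond the top, the thing to watch is the old link between the carbonyl carbon and the vinyl carbon, alongside the two new links to the enol carbons. Close to the product end, at 99% of the stretch of the path in which the bonds change the electronic energy at B3LYP-D3(BJ)/def2-SVP in the gas phase is 21.7 kcal/mol above the complex of the two partners, with C8-C2 at 1.63 Å (bond order 0.93), C7-C6 at 1.51 Å (0.96), C6-C2 at 2.22 Å (0.09).

That leaves the height of the climb. The path's own top corresponds to a barrier of 69.9 kcal/mol in electronic energy above the complex of the two partners at B3LYP-D3(BJ)/def2-SVP in the gas phase. A single-point energy on the same geometries yields a barrier of 70.3 kcal/mol in electronic energy above the complex of the two partners at ωB97M-V/def2-TZVP//B3LYP-D3(BJ)/def2-SVP in the gas phase. On the height, the blind forecast of 45.0 kcal/mol for the barrier in electronic energy above the complex of the two partners at B3LYP-D3(BJ)/def2-SVP in the gas phase came out 24.9 kcal/mol too low.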